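`FC(F)(F)[C:3](=[O:2])[N-:4][N+:8]#[C:5]c1ccccc1`

Notes for later, straight off the drawing: a trifluoromethyl group sits on C3, a phenyl ring sits on C5, and the atoms between them carry no other substituent in `FC(F)(F)[C:3](=[O:2])[N-:4][N+:8]#[C:5]c1ccccc1>>FC(F)(F)[c:3]1[o:2][c:5](-c2ccccc2)[n:8][n:4]1`. The step drawn here, read from left to right, is a ring closure of an N-acyl nitrile imine to a 1,3,4-oxadiazole. The reactant is one open chain, and the atoms that matter read O2, C3, N4, N8, C5 along it. O2 is double-bonded to C3, a carbonyl carbon whose other two neighbours are N4 and the carbon of the trifluoromethyl group. C3 is single-bonded to N4, and N4 carries a formal negative charge. N4 is joined to N8 by a nitrogen-nitrogen single bond. N8 carries a formal positive charge and is triple-bonded to C5. C5 has two neighbours as drawn, N8 and the phenyl ring. The two formal charges stand on adjacent nitrogens and cancel, so the molecule is neutral overall. The chain ends are O2 and C5, and these are the two atoms that meet. C5-O2 is the one new bond, and no bond breaks. The rest of the change is a reshuffling of bond orders along the chain. C3-O2 drops to a single bond. N4-C3 rises to a double bond. C5-N8 goes from the triple bond of the reactant to a double bond, with the product written in alternating single and double bonds. The product is a five-membered ring of O2, C3, N4, N8 and C5 with no formal charges: O2 now bridges C3 and C5, C3 keeps the trifluoromethyl group, and C5 keeps the phenyl ring beside its new oxygen. In this class one molecule passes through the saddle point; level, geometries and harmonic frequencies: B3LYP-D3(BJ)/def2-SVP, gas phase; both barriers count from the reactant at its lowest located minimum. Added here is the change in zero-point energy, the energy that a molecule's vibrations keep even at absolute zero. In electronic energy 7.6 kcal/mol, with zero-point energy 7.2 kcal/mol: this reaction's correction comes to -0.4 kcal/mol. Over 97 counted reactions of the class: a median of -0.4 kcal/mol, -0.5 kcal/mol to -0.3 kcal/mol for four in five. For a further reaction of the class: its electronic barrier less 0.4 kcal/mol, margin 0.1 kcal/mol: enough in at least four of five counted reactions. 7.6 kcal/mol less 0.4 kcal/mol leaves 7.2 kcal/mol; computed: 7.2 kcal/mol; the gap, 0.0 kcal/mol, lies inside the margin.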